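`CC(C)[C:7]#[N+:3][O-:1].C/[CH:6]=[CH:8]/Br>>CC(C)[C:7]1=[N:3][O:1][C@H:8](Br)[C@H:6]1C`

`CC(C)[C:7]#[N+:3][O-:1].C/[CH:6]=[CH:8]/C=O>>CC(C)[C:7]1=[N:3][O:1][C@@H:8](C=O)[C@@H:6]1C`

The two reactions drawn here belong to one class: read from left to right, each is a 1,3-dipolar cycloaddition of a nitrile oxide to an alkene.

The single change between the two structures is the group on C8: a bromine atom in the bromo member, a formyl group, joined through its carbon, in the formyl member. Everything else is shared. The nitrile oxide, the same molecule in both reactions, has an isopropyl group on C7, and C7 carries a triple bond to N3, a positively charged nitrogen bonded to the negatively charged O1. The other molecule is an alkene with the double bond C6-C8. C6 bears a methyl group and one hydrogen, C8 bears one hydrogen and the varied group, and these two groups lie trans across the double bond. In both reactions two new bonds form, C7-C6 and O1-C8, and no bond breaks outright. C7-N3 drops to a double bond, and C6-C8 drops to a single bond. The varied group sits on C8, an atom that gains a bond, to O1. Each product is a neutral five-membered ring running C7, N3, O1, C8, C6, with the isopropyl group on C7, the methyl group on C6, and the bromine atom or the formyl group on C8.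

The zero of both barriers is the separated molecules; at 1.0 kcal/mol or less a gap counts as too close to call; the numbers compared are barriers at B3LYP-D3(BJ)/def2-SVP in the gas phase; both kinds of energy are asked on one set of geometries, optimised at B3LYP-D3(BJ)/def2-SVP, with the harmonic frequencies from there; the zero-point-corrected energy is the electronic energy plus the zero-point energy of the harmonic vibrations.

The bromo member comes to a barrier of 10.6 kcal/mol in electronic energy, the formyl member to one of 6.7 kcal/mol: the two lie 3.9 kcal/mol apart, and the formyl member has the lower barrier.

In the zero-point-corrected energy the barrier is 11.4 kcal/mol for the bromo member and 7.8 kcal/mol for the formyl member: the two lie 3.6 kcal/mol apart, and the formyl member has the lower barrier.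

Going from electronic energy to the zero-point-corrected energy, the barrier of the bromo member moves by +0.8 kcal/mol, that of the formyl member by +1.1 kcal/mol; taken as the formyl member's barrier less the bromo member's, the gap is -3.9 kcal/mol in electronic energy and -3.6 kcal/mol in the zero-point-corrected energy, a move of 0.3 kcal/mol.

For the 781 pairs counted in this class, which 884 reactions make up, a barrier's move has a median size of 0.8 kcal/mol, a gap's move one of 0.2 kcal/mol, and eight of ten gaps move by no more than 0.4 kcal/mol; among the 445 pairs with a called gap in electronic energy the order is the same in the zero-point-corrected energy for 422, the other way round for none and too close to call for 23; this pair is among those counted.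

Turning to a further pair of the class, the gap in electronic energy carries over to the zero-point-corrected energy as it is, within 0.4 kcal/mol in eight cases of ten; the barriers themselves move at least twice as far: 0.8 kcal/mol in the median against 0.2 kcal/mol; what is counted is how the change of the kind of energy carries through a pair, not the error of the harmonic treatment.

Worked on this pair: a move of 0.3 kcal/mol, within the 0.4 kcal/mol that eight of ten keep; the formyl member has the lower barrier in electronic energy and in the zero-point-corrected energy alike: the order holds.

How often such an estimate holds was counted on some computed cases of the class; for further cases it may hold less often.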